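A: Look at which bonds must go and which must come in `COc1ccc([Se@@:2]([CH2:5][CH3:3])=[O:4])cc1>>[CH2:3]=[CH2:5].COc1ccc([Se:2][OH:4])cc1`: H3-O4 has to form, while H3-C3 and C5-Se2 have to break. The step drawn here, read from left to right, is a selenoxide syn elimination.

B: Walk me through the atoms on the left side. What is attached to what?

A: Se2 carries three partners: the double-bonded O4, the methylene carbon C5, and a benzene ring with a methoxy group opposite the selenium. C5 is joined to the methyl carbon C3, and C3 holds H3.

B: And on the right side of the arrow?

A: The former H3 now sits on O4, O4 stays on Se2, and Se2 keeps its ring. C5 has left Se2, Se2-O4 drops to a single bond, and C3-C5 rises to a double bond. So H3 travels from C3 to O4, and the two carbons leave as a separate molecule.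

B: What do we need to settle on before we put heights and bond orders on this path?

A: For what comes, barriers are counted from the minimum at the reactant end of the path; unless something else is named they are given in electronic energy, in the gas phase, at B3LYP-D3(BJ)/def2-SVP. Also, the bond orders are of Wiberg's kind, in the IAO basis. The path runs in one stage.

B: Where on that path does the transition state lie?

A: The transition state comes at 48% of the stretch of the path in which the bonds change. Judged by how far the bond changes have come at the transition state, 48% on average (under 40% early, over 60% late), the transition state is central; the per cent of the stretch says where it lies on the way, which is another measure. Take H3, between C3 and O4, and the C5-Se2 bond: 48% into the stretch of the path in which the bonds change, the electronic energy at B3LYP-D3(BJ)/def2-SVP in the gas phase stands at 19.4 kcal/mol above the minimum at the reactant end of the path; H3-O4 is 1.30 Å long (bond order 0.40), H3-C3 is 1.32 Å long (0.50), C5-Se2 is 2.50 Å long (0.44).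

B: Counted for that passage of H3 from C3 to O4, how high is the barrier?

A: The calculation gives a 19.4 kcal/mol barrier in electronic energy above the minimum at the reactant end of the path at B3LYP-D3(BJ)/def2-SVP in the gas phase. Beside it stands a 27.2 kcal/mol barrier in electronic energy above the minimum at the reactant end of the path at ωB97M-V/def2-TZVP//B3LYP-D3(BJ)/def2-SVP in the gas phase.

B: Do H3-C3 and H3-O4 change together or one after the other?

A: Along the path H3-C3 and H3-O4 change together.

B: And how do these two stand against C5-Se2 at the transition state?

A: At the transition state, H3-O4, H3-C3 and C5-Se2 are about equally far along.

B: Where do H3 and Se2 stand at a point past the transition state?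

A: 75% into the stretch of the path in which the bonds change, the electronic energy at B3LYP-D3(BJ)/def2-SVP in the gas phase stands at 7.6 kcal/mol above the minimum at the reactant end of the path; H3-O4 is 1.00 Å long (bond order 0.77), H3-C3 is 1.82 Å long (0.10), C5-Se2 is 2.69 Å long (0.15). The point at 75% of that stretch is not the path's end: its energy stands 8.2 kcal/mol above the minimum at the product end of the path. The step shows a -0.6 kcal/mol reaction energy in electronic energy between the minima at the two ends of the path at B3LYP-D3(BJ)/def2-SVP in the gas phase.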